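Start at the reactant end of the path, before any bond has started to change, with the two partners still unjoined: `C[CH:1]=[N+:5]=[N-:6].C[C:3](C)=[CH:7]C=O>>C[C@H:1]1[N:5]=[N:6][C@@H:7](C=O)[C:3]1(C)C`. As drawn, from left to right, this step is a 1,3-dipolar cycloaddition of a diazo compound to an alkene.

Notes to self, written so that I can redraw all of this from memory. The diazo partner is `C[CH:1]=[N+:5]=[N-:6]`. Its three reacting atoms run in a chain: C1, N5, N6. C1 has one methyl group and one hydrogen on it and is drawn with a double bond to N5. N5 carries the formal positive charge and N6, at the end of the chain, the formal negative charge. Neither nitrogen has a substituent.

The alkene partner is `C[C:3](C)=[CH:7]C=O`. Its double bond joins C3 and C7, and the two ends differ as drawn. C3 has two methyl groups and no hydrogen. C7 has one hydrogen and an aldehyde group, so the carbon-carbon double bond stands directly next to the carbonyl of that aldehyde. The aldehyde group comes through to the product as drawn.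

What has to happen to get from there to `C[C@H:1]1[N:5]=[N:6][C@@H:7](C=O)[C:3]1(C)C`? Two bonds form. C1-C3 joins the diazo carbon to the alkene carbon with the two methyl groups. N6-C7 joins the end nitrogen to the alkene carbon with the aldehyde group. No bond breaks outright. C1-N5 drops to a single bond, and C3-C7 drops to a single bond. N5-N6 is drawn double on both sides of the arrow, and the product has no formal charges.

Now walk round the product: C1 to N5, N5 to N6, N6 to C7, C7 to C3, C3 back to C1. That is a five-membered ring as drawn, a pyrazoline with the nitrogen-nitrogen double bond inside it. C1 still has its methyl group and hydrogen, and C7 its hydrogen and aldehyde group. C3 keeps both methyl groups and is now bonded to four carbons. C1 and C7 are the two stereocentres drawn in the product.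

Between the two ends lies the saddle point, where the reacting atoms form a ring of five atoms, with the aldehyde's carbonyl group s-cis to the C3-C7 double bond. How far have C1-C3 and N6-C7 come there, and where does this step stand among its like?

A bond's progress is the share made of its change in Wiberg bond order from end to end of the path; the energies, electronic, in the gas phase, at B3LYP-D3(BJ)/def2-SVP, count from the complex of the two partners. The barrier comes to 14.1 kcal/mol, the reaction energy to -18.6 kcal/mol. The saddle point has C1-C3 at 2.15 Å (bond order 0.40) and N6-C7 at 2.47 Å (bond order 0.20). 32%: so far, on the mean, the two forming bonds have come at the saddle point; over 657 steps of the class, computed alike, the median is 34%, and the middle eight tenths run from 27% to 39%: this step lies inside that span. These steps split at their median reaction energy, -23.3 kcal/mol: the more downhill half has its saddle points at a median of 32%, the other half at 37%: in this class the bonds have come less far at the saddle points of the more downhill steps; this step is of the less downhill half. Beside two other classes computed alike, from the most downhill on, each with its median reaction energy and the median of how far the bonds have come at its saddle points: 149 steps of the kind a 1,3-dipolar cycloaddition of a nitrile imine to an alkyne: -107.9 kcal/mol, 15%; this step's own class, 657 steps: -23.3 kcal/mol, 34%; 210 steps of the kind a Diels-Alder reaction of an azine with an alkene: -7.0 kcal/mol, 42%. A next step of this step's class has 7 points to allow for around the class's median: eight of ten or more of its steps keep within that; less far the more downhill that next step is. On the same geometries the more reliable ωB97M-V/def2-TZVP gives this step a reaction energy of -27.9 kcal/mol. At ωB97M-V/def2-TZVP the median reaction energy for this step's class would be about -31 kcal/mol in place of -23.3 kcal/mol. At ωB97M-V/def2-TZVP the median reaction energy for the Diels-Alder reaction of an azine with an alkene would be about -13 kcal/mol in place of -7.0 kcal/mol.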